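Student: When a paper quotes a barrier for this rearrangement, how does that number depend on the level of theory named beside it?

Tutor: Let us begin with what the molecule has to do. In `N#CC/[CH:4]=[CH:1]\[O:2][CH2:9][CH:7]=[CH2:5]` a new bond C4-C5 forms, and O2-C9 breaks. The other four changes can be read from the drawing as well. C1-O2 rises to a double bond and becomes the aldehyde group of `N#CC[C@H:4]([CH2:5][CH:7]=[CH2:9])[CH:1]=[O:2]`. C9-C7 rises to a double bond, which gives the new terminal alkene. C4-C1 drops to a single bond, and C7-C5 drops to a single bond too. The cyano group and its methylene stay as they are, attached to C4. C4 carries four different groups in the product, so it is a stereocentre there.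

Follow the chain C4, C1, O2, C9, C7, C5 and you have all the atoms that take part. At the saddle point the reacting atoms form a ring of six atoms, and its shape is a boat.

How high does the molecule have to climb to reach that ring? Before any energy, the convention: barriers are counted from the reactant at its lowest located minimum; unless something else is named they are given in electronic energy, in the gas phase, at B3LYP-D3(BJ)/def2-SVP. That same level is the one at which the saddle point and the minima on both sides were optimised; every other level is a single point on those geometries. For the climb the calculation finds a barrier of 30.0 kcal/mol in electronic energy above the reactant at its lowest located minimum at B3LYP-D3(BJ)/def2-SVP in the gas phase. Across the whole step it comes with a reaction energy in electronic energy between the separate, relaxed molecules of the two sides at B3LYP-D3(BJ)/def2-SVP in the gas phase that comes to -18.9 kcal/mol.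

Now your question proper: what do the other levels give for this saddle point? Take the neighbouring name first. Here going from B3LYP-D3(BJ)/def2-SVP to B3LYP-D3(BJ)/def2-TZVP//B3LYP-D3(BJ)/def2-SVP, in electronic energy in the gas phase, lowers the barrier, counted from the reactant at its lowest located minimum, by 1.5 kcal/mol. The reaction itself has a reaction energy in electronic energy between the separate, relaxed molecules of the two sides at B3LYP-D3(BJ)/def2-TZVP//B3LYP-D3(BJ)/def2-SVP in the gas phase that comes to -18.4 kcal/mol.

What comes next? As computed, going from B3LYP-D3(BJ)/def2-SVP to PBE0-D3(BJ)/def2-TZVP//B3LYP-D3(BJ)/def2-SVP, in electronic energy in the gas phase, raises the barrier, counted from the reactant at its lowest located minimum, by 2.5 kcal/mol. Beside it stands a reaction energy in electronic energy between the separate, relaxed molecules of the two sides at PBE0-D3(BJ)/def2-TZVP//B3LYP-D3(BJ)/def2-SVP in the gas phase that comes to -19.2 kcal/mol.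

One name remains, and for it going from B3LYP-D3(BJ)/def2-SVP to ωB97X-D/def2-SVP//B3LYP-D3(BJ)/def2-SVP, in electronic energy in the gas phase, raises the barrier, counted from the reactant at its lowest located minimum, by 7.6 kcal/mol. Its value for the whole step is a reaction energy in electronic energy between the separate, relaxed molecules of the two sides at ωB97X-D/def2-SVP//B3LYP-D3(BJ)/def2-SVP in the gas phase that comes to -20.9 kcal/mol.

Set side by side for your notes, on the geometries optimised at B3LYP-D3(BJ)/def2-SVP, the saddle point's and those of the minima on both sides, the barrier in electronic energy above the reactant at its lowest located minimum in the gas phase comes to 30.0 kcal/mol at B3LYP-D3(BJ)/def2-SVP, 28.5 kcal/mol at B3LYP-D3(BJ)/def2-TZVP, 32.5 kcal/mol at PBE0-D3(BJ)/def2-TZVP and 37.5 kcal/mol at ωB97X-D/def2-SVP.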